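The forecaster could see the drawn structures, the bonds that change and what was asked; it could see no number from the calculation. Partner A is `C/[N+:1]([O-:4])=[N:8]/C(C)(C)C`, which bears N1, O4 and N8, and partner B is `[CH:3]#[C:2]C(F)(F)F`, which bears C2 and C3. In partner A a tert-butyl group stands on N8, a methyl group stands on N1, and O4 is joined to N1. In partner B the trifluoromethyl group stands on C2, and C3 carries a hydrogen. Two bonds form, N8-C2 and O4-C3, and the product is drawn with a five-membered ring of N8, N1, O4, C3 and C2. C2-C3 is drawn as a triple bond in partner B and as a double bond in the product, and N8-N1 goes from a double bond in partner A to a single bond in the product.

The forecaster pictured N8, N1 and O4 as a three-atom dipole adding across the triple bond. It reasoned that this dipole would be a weak one, with its negative charge held on an electronegative oxygen. It expected the trifluoromethyl group to lower the acceptor orbital of the alkyne, so that the filled orbital of the dipole would donate into it. The forecaster reasoned that O4 would carry the largest donor coefficient and C3 the largest acceptor coefficient, and that this pairing would make O4-C3 the shorter contact. It expected N8-C2 to be appreciably longer, since nitrogen should be the weaker nucleophile and the tert-butyl group on N8 should push away from the carbon bearing the trifluoromethyl group. The forecaster judged that the barrier would depend on that weak dipole and on a triple bond that must distort. The forecaster expected an exothermic reaction. It concluded that the transition state would be central between reactant and product.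

In the calculation, the path has a single stage. The optimised structure has an N8-C2 distance of 2.20 Å at the transition state, and the forecast of 2.35 Å for N8-C2 came out 0.15 Å too long, which counts as a hit. The other new contact comes in with an O4-C3 distance of 1.92 Å; the forecast of 2.02 Å for O4-C3 came out 0.10 Å too long, which counts as a hit. The closed ring has an N8-C2 distance of 1.44 Å at the product end of the path and an O4-C3 distance of 1.35 Å.

For the bonding, the charges are IAO charges and the bond orders are of Wiberg's kind, in the IAO basis, at B3LYP-D3(BJ)/def2-SVP. The new contacts stand at N8-C2 with a bond order of 0.33 at the transition state and O4-C3 with a bond order of 0.44. Partner B keeps C2-C3 with a bond order of 2.40, and partner A has N8-N1 with a bond order of 1.41 and N1-O4 with a bond order of 1.20. N8-C2 stands at 33% of its change in bond order, and O4-C3 stands at 39% of its change in bond order. The two forming bonds have made 36% of their change in bond order on average. The blind forecast that the transition state would be central does not hold: the transition state is early.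

Charge moves along with the bonds. Between the partners, partner A has given up 0.07 e of charge at the transition state, and partner B has taken up 0.07 e of charge at the transition state. The oxygen of the new carbon-oxygen contact carries -0.49 e on O4 at the reactant end of the path and then -0.37 e on O4 at the transition state. The carbon at its other end carries -0.13 e on C3 at the reactant end of the path and then -0.08 e on C3 at the transition state. On the orbital side, the gap from the HOMO of partner B to the LUMO of partner A at B3LYP-D3(BJ)/def2-SVP, 7.7 eV, is larger than the gap from the HOMO of partner A to the LUMO of partner B at B3LYP-D3(BJ)/def2-SVP, 6.7 eV.

What does it cost to reach that geometry? Barriers are counted from the separated molecules; unless something else is named they are given in electronic energy with zero-point energy, in the gas phase, at M06-2X/def2-TZVP//B3LYP-D3(BJ)/def2-SVP. The ring closing as a whole comes with a -35.7 kcal/mol reaction energy in electronic energy with zero-point energy between the separate, relaxed molecules of the two sides at M06-2X/def2-TZVP//B3LYP-D3(BJ)/def2-SVP in the gas phase. Bending the two molecules into their transition-state shapes has a price: the electronic distortion energy of partner B at B3LYP-D3(BJ)/def2-SVP in the gas phase, 14.4 kcal/mol, is smaller than that of partner A, 24.2 kcal/mol. The 24.2 kcal/mol of electronic energy to distort partner A, the 14.4 kcal/mol of electronic energy to distort partner B and the electronic interaction energy of -20.2 kcal/mol between them add up to the barrier of 18.4 kcal/mol in electronic energy above the separated molecules at B3LYP-D3(BJ)/def2-SVP in the gas phase. The final figure for the step is a barrier in electronic energy with zero-point energy above the separated molecules at M06-2X/def2-TZVP//B3LYP-D3(BJ)/def2-SVP in the gas phase that comes to 26.6 kcal/mol. The blind forecast of 28.0 kcal/mol for the barrier in electronic energy with zero-point energy above the separated molecules at M06-2X/def2-TZVP//B3LYP-D3(BJ)/def2-SVP in the gas phase came out 1.4 kcal/mol too high, which counts as a hit.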